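The reactant end of the path is where I start, with the step as drawn: `CC(=O)[N-:2]/[N+:4](C)=[N:7]/C(F)F.FC(F)[C:5]#[CH:9]>>CC(=O)[N:2]1[N:4](C)[N:7](C(F)F)[C:5](C(F)F)=[CH:9]1`. The step drawn here, read from left to right, is a 1,3-dipolar cycloaddition of an azimine to an alkyne. On the left stands `CC(=O)[N-:2]/[N+:4](C)=[N:7]/C(F)F`, a chain of three nitrogens. N2 carries the negative charge and the acetyl group. N4, in the middle of the chain, carries the positive charge and a methyl group. N7, at the other end, is double-bonded to N4 and holds a difluoromethyl group. Beside it stands the alkyne `[CH:9]#[C:5]C(F)F`: C5 holds a difluoromethyl group of its own, C9 holds the terminal hydrogen, and C5-C9 is the triple bond.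

Now read across the arrow, the way I read any scheme. Two bonds form: N7-C5 and N2-C9. In the drawing, N7-N4 drops to a single bond and C5-C9 drops to a double bond. The three nitrogens and the two carbons make a ring of five atoms, and both formal charges are gone from the drawn product. The two difluoromethyl groups end up on neighbouring ring atoms, N7 and C5, the methyl group stays on N4, and the acetyl group stays on N2, next to C9.

What I want from the calculation is the energy and the bond distances along the way. What follows is electronic energy at B3LYP-D3(BJ)/def2-SVP in the gas phase wherever nothing else is named, with each barrier counted from the complex of the two partners. The bond orders are of Wiberg's kind, in the IAO basis. The pairs to watch are N7 with C5 and N2 with C9. At 24% of the stretch of the path in which the bonds change the electronic energy at B3LYP-D3(BJ)/def2-SVP in the gas phase is 8.7 kcal/mol above the complex of the two partners, with N7-C5 at 2.46 Å (bond order 0.12), N2-C9 at 2.34 Å (0.15).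

Where does the transition state lie? The transition state comes at 44% of the stretch of the path in which the bonds change. Judged by how far the bond changes have come, the transition state is early. How high is it? The calculation finds a barrier in electronic energy above the complex of the two partners at B3LYP-D3(BJ)/def2-SVP in the gas phase that comes to 11.0 kcal/mol. Beside it stands a barrier in electronic energy above the complex of the two partners at ωB97M-V/def2-TZVP//B3LYP-D3(BJ)/def2-SVP in the gas phase that comes to 14.4 kcal/mol.

How many stages does the path have? The path runs in one stage. Do N2-C9 and N7-C5 change together, or one after the other? At the transition state, N2-C9 and N7-C5 are about equally far along. And where does each of the two reach the midpoint of its change? N2-C9 reaches half of its change at 58% of the stretch of the path in which the bonds change, and N7-C5 reaches half of its change at 63% of that stretch.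

Back to N7 with C5 and N2 with C9, now as the new bonds of the ring. At 98% of the stretch of the path in which the bonds change the electronic energy at B3LYP-D3(BJ)/def2-SVP in the gas phase is 34.6 kcal/mol below the complex of the two partners, with N7-C5 at 1.58 Å (bond order 0.94), N2-C9 at 1.45 Å (1.05). At 98% of that stretch the path is not yet at its end: the energy there lies 29.9 kcal/mol above the minimum at the product end of the path. The calculation gives a reaction energy in electronic energy between the minima at the two ends of the path at B3LYP-D3(BJ)/def2-SVP in the gas phase that comes to -64.5 kcal/mol.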